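Start with the groups on the reacting atoms, which you can read straight off the reaction as drawn: `COC[C:3](=[C:5]=[O:7])[C:4](C)=[O:6].C[C:2]#[CH:9]>>COC[c:3]1[c:5](=[O:7])[cH:9][c:2](C)[o:6][c:4]1C`. As drawn, from left to right, this step is a [4+2] cycloaddition of an alpha-oxoketene with an alkyne to a 4H-pyran-4-one.

What do you have on the left? One molecule, `COC[C:3](=[C:5]=[O:7])[C:4](C)=[O:6]`, is built around C3. That carbon bears a methoxymethyl group, is double-bonded to the ketene carbon C5, and is single-bonded to C4, the carbonyl carbon of an acetyl group. C5 carries the ketene oxygen O7. C4 carries a methyl group and the carbonyl oxygen O6. Read along the chain O6, C4, C3, C5 and you have four atoms, with O6 at one end and C5 at the other.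

And the other molecule? It is propyne, `[CH:9]#[C:2]C`, with the triple bond C2-C9. C2 bears a methyl group, and C9 is the terminal carbon, bearing a hydrogen.

Which bonds must change? Two bonds form. O6-C2 is a new bond from the acetyl oxygen to the methyl-bearing alkyne carbon, and C5-C9 is a new bond from the ketene carbon to the hydrogen-bearing alkyne carbon. O6-C4 drops to a single bond, and so does C3-C5. C2-C9 drops to a double bond, and C4-C3 rises to a double bond. Every atom of both molecules stays in the product.

What is new in `COC[c:3]1[c:4](C)[o:6][c:2](C)[cH:9][c:5]1=[O:7]`? It has a six-membered ring of five carbons and one oxygen. O6 is now the ring oxygen, linking C2 and C4, and C5 is a ring carbonyl carbon bearing O7.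

The geometries come from B3LYP-D3(BJ)/def2-SVP; the barriers, electronic energies in the gas phase, count from the separated molecules. From B3LYP/def2-SVP to B3LYP-D3(BJ)/def2-SVP this step's barrier goes from 19.4 kcal/mol to 13.4 kcal/mol: by -6.0 kcal/mol. The class's own record, 127 steps computed alike: a median move of -6.0 kcal/mol, eight of ten from -6.9 kcal/mol to -5.2 kcal/mol: this step lies inside that span. Add the class's median to a barrier at B3LYP/def2-SVP: in eight of ten or more of these steps the sum lay within 0.9 kcal/mol of the barrier at B3LYP-D3(BJ)/def2-SVP; on a next step of the class allow for as much. On this step itself 19.4 kcal/mol with the median added gives 13.4 kcal/mol, 0.0 kcal/mol from the 13.4 kcal/mol at B3LYP-D3(BJ)/def2-SVP: within that allowance; with nothing added the two barriers lie 6.0 kcal/mol apart; this step is one of the 127 steps counted.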